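`C[C:9](=[O:2])[N:4](c1ccccc1Cl)[SiH3:8]>>C/[C:9]([O:2][SiH3:8])=[N:4]\c1ccccc1Cl`

`C[C:9](=[O:2])[N:4](c1cccc(F)c1)[SiH3:8]>>C/[C:9]([O:2][SiH3:8])=[N:4]\c1cccc(F)c1`

Read from left to right, both reactions drawn here are of one class: each is a 1,3-shift of a silyl group from nitrogen to oxygen.

Both reactions start from the same core: an acetamide in which the nitrogen N4 carries a silyl group and a substituted phenyl ring. The silicon of that silyl group is Si8, C9 is the carbonyl carbon bearing the methyl group, and O2 is the carbonyl oxygen. In each reaction the new bond Si8-O2 forms and Si8-N4 breaks, so the silicon passes from N4 to O2, two atoms that are both bonded to C9. N4-C9 rises to a double bond, and C9-O2 drops to a single bond. The methyl group on C9 and the three hydrogens on silicon are drawn unchanged.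

The one group that is changed is the aryl group, and it stands directly on N4, a reacting atom that gives up its bond to Si8. In the 2-chlorophenyl member, a chlorine atom is on the ring carbon next to the carbon bonded to N4. In the 3-fluorophenyl member, a fluorine atom is on the ring carbon one position beyond that one. Each product is a silyl imidate: O2 links C9 to Si8, C9 is double-bonded to N4, and the aryl group stays on N4.

Gaps of 1.0 kcal/mol or less are left uncalled; all barriers here come from one level, B3LYP-D3(BJ)/def2-SVP, in the gas phase; no structure is optimised anew for the other kind of energy: geometries and harmonic frequencies are those of B3LYP-D3(BJ)/def2-SVP; the zero of both barriers is the reactant at its lowest located minimum; the zero-point-corrected energy is the electronic energy plus the zero-point energy of the harmonic vibrations.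

The 2-chlorophenyl member's barrier stands at 13.5 kcal/mol and the 3-fluorophenyl member's at 12.2 kcal/mol in electronic energy; between the two lies a gap of 1.3 kcal/mol, the 3-fluorophenyl member being the lower.

For the 2-chlorophenyl member the barrier in the zero-point-corrected energy is 13.3 kcal/mol, for the 3-fluorophenyl member it is 12.1 kcal/mol, a gap of 1.2 kcal/mol with the 3-fluorophenyl member as the lower.

From electronic energy to the zero-point-corrected energy the 2-chlorophenyl member's barrier moves by -0.2 kcal/mol and the 3-fluorophenyl member's by -0.1 kcal/mol; the 3-fluorophenyl member's barrier less the 2-chlorophenyl member's makes a gap of -1.3 kcal/mol before the change and of -1.2 kcal/mol after, a move of 0.1 kcal/mol.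

Across 244 counted pairs of 171 reactions in this class, by size, the median move is 0.5 kcal/mol for a barrier and 0.2 kcal/mol for a gap, and eight gaps of ten move by 0.3 kcal/mol or less; the order that is called in electronic energy, in 162 pairs, stands in the zero-point-corrected energy in 151, is turned round in none and is too close to call in 11; the count holds this pair too.

Should a further pair of this class come up, what the gap is in electronic energy serves as the estimate in the zero-point-corrected energy, and 0.3 kcal/mol is what eight of ten keep within; a barrier by itself moves by 0.5 kcal/mol in the median, at least twice as far as a gap (0.2 kcal/mol); how true the harmonic treatment is lies outside these numbers.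

This pair's gap moves by 0.1 kcal/mol, within the 0.3 kcal/mol that eight of ten keep; and the order stands: the lower barrier is the 3-fluorophenyl member's in electronic energy and in the zero-point-corrected energy.

How often such an estimate holds was counted on some computed cases of the class; for further cases it may hold less often.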